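The forecaster thought of one question on seeing these structures: which carbon attacks which? I write the drawing down before anything else: `C1c2c(cccc2)CN([C@@H]2N(c3nc(-c4cccc[c:6]4[CH:3]=[CH2:4])oc3C)N=C(C2)c2ccccc2F)C1.C[N:7](C)[CH2:5]>>c1(-c2nc(N3[C@H](CC(c4c(cccc4)F)=N3)N3CCc4c(cccc4)C3)c(o2)C)[c:6]([CH:3][CH2:4][CH2:5][N:7](C)C)cccc1`. As drawn, the step is an attack of a carbon radical at the methylene carbon of a vinyl arene.

I read the drawing and commit to that reading. The dimethylaminomethyl radical has its unpaired electron on C5, and C5 is bonded to N7. N7 carries two methyl groups. In the substrate, C3 and C4 are the two vinyl carbons, and C3 is bonded to the ring carbon C6. On the right of the arrow, C4-C5 is the new bond, and the unpaired electron stands on C3. The rest of the substrate is drawn the same on both sides.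

Now I retell the forecaster's case, and I keep it apart from any number. The forecaster reasoned that only the pi component between C3 and C4 should give way, so the step should release energy and have an early transition state. It reasoned that the nitrogen lone pair would stabilise the radical at C5 and make it strongly nucleophilic. It thought that losing part of this stabilisation would raise the barrier above that of a simple alkyl radical. It argued that the high-lying singly occupied orbital would interact well with the low-lying pi acceptor of the styrene. The forecaster judged the oxazolyl group to be mildly electron-withdrawing, so polar assistance should help somewhat. It thought that the ortho substituent would twist the vinyl group and reduce the benzylic stabilisation available early. It assumed that the large remote portion of the substrate would stay away from the reacting centre. It reasoned that dispersion contact with that portion would lower the reference minimum and add to the barrier. It inferred that the stabilised radical and the released energy should give a forming bond of early length.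

That is the whole case. I turn to the calculation.

Counting starts at the complex of both partners, in gas-phase electronic energy. Both energies and geometries were obtained with OrbMol v2, which is a neural network potential.

How high is the climb? The computation finds a barrier of 4.5 kcal/mol. The blind forecast of 8.0 kcal/mol for the barrier came out 3.5 kcal/mol too high. One conformer and arrangement of the partners was followed, and a lower one is not ruled out.

What does the step release? Next comes a reaction energy of -23.0 kcal/mol, between the minima at either end.

I go to the geometry now, one picture at a time. The three neighbouring bonds come first. In the first picture I find C4-C3 at 1.33 Å at the path's start, C3-C6 measuring 1.48 Å at the start of the path and N7-C5 measuring 1.37 Å at the path's reactant end. The saddle point has C4-C3 at 1.36 Å in the transition state, C3-C6 measuring 1.46 Å at the saddle and N7-C5 measuring 1.37 Å at the transition state. The third picture gives C4-C3 at 1.49 Å at the path's end, C3-C6 measuring 1.41 Å at the path's end and N7-C5 measuring 1.45 Å at the product end of the path.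

One bond remains, the new one. For it I have C4-C5 of length 1.55 Å in the path's last minimum and C4-C5 measuring 2.36 Å at the saddle point. The guess of 2.30 Å for C4-C5 proved 0.06 Å too short. The potential was built to copy ωB97M-V/def2-TZVPD.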